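Which bonds have to be made and broken in `C1COC(C[C:3](=[O+:7][O-:2])[CH2:4]C2OCCO2)O1>>C1COC(C/[C:3]([O:7][OH:2])=[CH:4]\C2OCCO2)O1`? H4-O2 forms and H4-C4 breaks. The step drawn here, read from left to right, is a 1,4-shift of a hydrogen from the syn alkyl group of a carbonyl oxide to its end oxygen. What are you looking at on the left? A carbonyl oxide: C3 carries a double bond to O7, and O7 a single bond to O2. As drawn, O7 bears the formal positive charge and O2 the formal negative one, and the molecule as a whole is neutral. Two arms stand on C3. One is C4, a methylene carbon that holds H4 and a second hydrogen and is joined to a dioxolane ring at the ring carbon between the two ring oxygens. The other is an unlabelled methylene carbon, joined to a second dioxolane ring at the same ring position. Each ring has five members, three carbons and two oxygens. Which arm gives up its hydrogen? In this drawing it is the arm through C4, and H4 passes to O2 across the chain C4, C3, O7, O2. What happens at C3? C4-C3 rises to a double bond, and C3-O7 drops to a single bond. What stands on the right? A hydroperoxide on an alkene: O2 now bears the former H4, neither oxygen bears a formal charge, C3 carries the peroxide chain through O7, and C4 holds one hydrogen beside its ring. Both barriers are electronic energies in the gas phase, counted from the reactant at its lowest located minimum, on geometries from B3LYP-D3(BJ)/def2-SVP. 15.8 kcal/mol at B3LYP-D3(BJ)/def2-SVP, 13.4 kcal/mol at ωB97M-V/def2-TZVP: this step's barrier moves by -2.4 kcal/mol between the two. The 63 steps of its class computed alike show 0.0 kcal/mol in the median for that change, eight of ten between -0.9 kcal/mol and +0.8 kcal/mol: this step lies under the lower end of that span. The class's median move, 0.0 kcal/mol, is slight, and the allowance is what counts; take the barrier at B3LYP-D3(BJ)/def2-SVP of a next step computed alike and add the median of its class; the barrier at ωB97M-V/def2-TZVP should lie within 0.9 kcal/mol of that: in eight of ten cases or more a counted step stayed within the allowance. If nothing is added, this step's barrier at B3LYP-D3(BJ)/def2-SVP is 2.4 kcal/mol off the one at ωB97M-V/def2-TZVP; with the median added the sum reads 15.8 kcal/mol and misses by 2.4 kcal/mol: outside the allowance. The 63 steps counted include this step.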